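Two atoms carry the change in the drawn scheme `c12c([C@@](C(=O)N2)(C(NC(C)(C)C)=O)N2[CH2:2]CCC2=O)cccc1.O=C1c2c(C([N:4]1[O:6])=O)cccc2>>CC(NC([C@@]1(N2C(=O)CC[CH:2]2)c2ccccc2NC1=O)=O)(C)C.c1c2C([N:4](C(=O)c2ccc1)[OH:6])=O`: C2, which bears H2, and O6. C2 is a ring methylene of a five-membered lactam and is bonded to the lactam nitrogen. That nitrogen also carries the ring carbonyl group and a quaternary ring carbon, which bears a tert-butyl amide group. O6 is the radical oxygen on N4, and N4 stands between the two carbonyl groups of the phthalimide ring. The H2-O6 bond forms and the C2-H2 bond breaks. The drawing shows a hydrogen atom transfer to the phthalimide N-oxyl radical.

The forecaster had the structures, the bonds that change, the method and the questions, and no number. The forecaster reasoned that the nitrogen lone pair would stabilise the radical developing at C2. It reasoned that delocalisation of that lone pair into the lactam carbonyl and an inductive pull from the quaternary carbon would limit this help. The forecaster judged the carbon-hydrogen bond to be a little stronger than the oxygen-hydrogen bond formed, or close to it. The step should then be roughly thermoneutral to slightly uphill. A tighter arrangement should add a small free energy penalty to the barrier, and the loss of stretching zero-point energy should lower it somewhat. A slightly uphill step should have a slightly late transition state. C2-H2 should be stretched well beyond its normal length, and the forming H2-O6 bond should be somewhat shorter than that.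

The reactant has C2-H2 at 1.09 Å at the start of the path. The transition state has H2-O6 of length 1.24 Å and C2-H2 at 1.31 Å. On the forming bond, the guess of 1.20 Å for H2-O6 came out 0.04 Å too short. The forecast of 1.30 Å for C2-H2 ended up 0.01 Å too short. The product has H2-O6 measuring 0.99 Å at the path's end. On the phthalimide side, the bond between the radical oxygen and its nitrogen shows an N4-O6 distance of 1.25 Å at the path's reactant end, an N4-O6 distance of 1.32 Å in the transition structure and an N4-O6 distance of 1.36 Å at the product end.

How high does the barrier lie? For the energies, counting starts at the complex of both partners, in gas-phase free energy (298 K, 1 atm, low modes after Grimme). The neural network potential OrbMol v2 gave geometries and energies. The potential approximates ωB97M-V/def2-TZVPD. The electronic energies were corrected by a small network trained on similar steps at the potential's target DFT level. The calculation gives a barrier of 18.6 kcal/mol. The blind guess of 14.0 kcal/mol for the barrier was 4.6 kcal/mol too low. The step as a whole carries a 6.2 kcal/mol reaction energy from one end of the path to the other, where the products stay together as one complex. At this level, and from complex to complex, the step is further uphill than the forecaster expected. One arrangement and conformer of the partners was followed, and a lower one may exist. The drawing leaves out a hydrogen bond from the former H2 to a carbonyl oxygen (four bonds from C2), present at the end. The correction enters the electronic energy only, and the thermal terms are the potential's own.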